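Student: How high is the barrier for this ring contraction, and what does its transition state look like?

Tutor: On seeing the structures, the forecaster thought of an alkyl group wandering across a three-carbon unit. Let me lay out the drawing, then give you that reasoning, and then go through the calculation item by item.

The reactant is `CC1C[CH:7](C)[C:2](=O)[CH:8]=[C:6]1O`, a six-membered ring that carries a carbonyl group at C2 and a hydroxyl group at C6, with C8 standing between these two carbons. C7 is a ring carbon with a methyl group, and it is bonded to C2. The product is `CC1C[CH:7](C)[C:6]1(O)[CH:8]=[C:2]=O`. C7-C2 breaks and C7-C6 forms, so the ring of the product has four members, and C2 is left outside it as the carbonyl carbon of a ketene. In the drawing C2-C8 rises to a double bond, and C6-C8 drops to a single bond. C7, C2, C8 and C6 are the reacting atoms, and they make up a ring of four atoms at the saddle point.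

Now the reasoning from the structures alone. The forecaster reasoned that a thermal shift of this kind is poorly matched in its geometry. It thought that the migrating carbon would behave almost like one end of a stretched diradical. The forecaster judged that the neighbouring groups would do little to help. The methyl group on C7 was thought to give only a small stabilisation, and the two oxygen atoms were expected to take up some of the spin or charge that develops. The product would trade a conjugated enol-ketone for a small ring and a ketene, so the forecaster expected a strongly uphill step. From that the forecaster inferred that the transition state should lie late on the path. The old bond should then be well broken, and the new bond should already be fairly short. The forecaster concluded that the barrier would be high, in the range of thermal alkyl shifts of this type.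

We begin with the geometry. In the optimised structures the bond to be given up starts as C7-C2 at 1.53 Å at the reactant end of the path, and the saddle point has C7-C2 at 2.30 Å at the transition state. The forecast of 2.30 Å for C7-C2 was exactly right, which counts as a hit. The new bond ends as C7-C6 at 1.57 Å at the product end of the path. On the way there, the calculation finds C7-C6 at 2.21 Å at the transition state. About this distance, the forecast of 2.10 Å for C7-C6 was 0.11 Å too short, which counts as a hit.

Next comes the energy, which needs a convention: barriers are counted from the minimum at the reactant end of the path; unless something else is named they are given in electronic energy, in the gas phase, at ωB97M-V/def2-TZVP//B3LYP-D3(BJ)/def2-SVP. The step ends with a 35.8 kcal/mol reaction energy in electronic energy between the minima at the two ends of the path at ωB97M-V/def2-TZVP//B3LYP-D3(BJ)/def2-SVP in the gas phase. The climb to the saddle point comes out as a barrier in electronic energy above the minimum at the reactant end of the path at ωB97M-V/def2-TZVP//B3LYP-D3(BJ)/def2-SVP in the gas phase that comes to 84.3 kcal/mol. The blind forecast of 54.0 kcal/mol for the barrier in electronic energy above the minimum at the reactant end of the path at ωB97M-V/def2-TZVP//B3LYP-D3(BJ)/def2-SVP in the gas phase was 30.3 kcal/mol too low.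

What remains is where on the path the saddle point stands, and bond orders speak to that. One word on definitions: charges are IAO charges and bond orders are Wiberg bond orders in the IAO basis, at B3LYP-D3(BJ)/def2-SVP. For the bond that is given up, C7-C2 stands at 69% of its change in bond order at the transition state. For the new one, C7-C6 stands at 42% of its change in bond order. The other two changing bonds appear as C2-C8 with a bond order of 1.52 and C6-C8 with a bond order of 1.11. On average the two forming and breaking bonds stand at 55% of their change in bond order. As to the position, the blind forecast that the transition state would be late does not hold: this is a central transition state.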